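The 3-chlorophenyl member: `C[S@@:6](=O)[O:8][CH2:4][C:5]#[C:9]c1cccc(Cl)c1>>C[S:6](=O)(=[O:8])[C:9](c1cccc(Cl)c1)=[C:5]=[CH2:4]`

The pentafluorophenyl member: `C[S@@:6](=O)[O:8][CH2:4][C:5]#[C:9]c1c(F)c(F)c(F)c(F)c1F>>C[S:6](=O)(=[O:8])[C:9](c1c(F)c(F)c(F)c(F)c1F)=[C:5]=[CH2:4]`

Taken from left to right as drawn, the one reaction is a [2,3] rearrangement of a propargyl sulfinate to an allenyl sulfone and so is the other.

Start with the one swap: the ring on C9. The 3-chlorophenyl member has a ring with one chlorine, meta to the carbon bonded to C9; the pentafluorophenyl member has a ring with a fluorine on each of the five other carbons.

Left-hand side, both members: a sulfinate ester, with S6 bonded to O8, O8 bonded to the methylene carbon C4, C4 bonded to C5, and C5 triply bonded to C9, which holds the ring. Right-hand side, both members: an allenyl sulfone, with S6 now bonded to C9 and carrying two doubly bonded oxygens, one of them O8. The chain C9, C5, C4 is an allene, with C4 as its methylene end.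

New on the right: the C9-S6 bond. Gone from the left: the C4-O8 bond. C9-C5 is triple on the left and double on the right. C5-C4 rises to a double bond. O8-S6 rises to a double bond.

The swapped ring is attached at C9 on each side, directly on an atom whose bonds change: on the left C9 is the alkyne carbon at the ring end, on the right the allene carbon that also holds S6. The chlorine and the fluorines stand further off, on the ring carbons.

Structures are not part of the comparison: reactants and products are those optimised at B3LYP-D3(BJ)/def2-SVP for both levels; gas phase and electronic energy are common to the four reaction energies; for both members the reaction energy is taken between the reactant and the product, each at its lowest located minimum, right-hand side less left-hand side; reaction energies are ranked with their signs, the more negative being the lower, and not ranked at 1.0 kcal/mol or less apart.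

Taken at B3LYP-D3(BJ)/def2-SVP, the reaction energy is 1.5 kcal/mol in the 3-chlorophenyl member's case and 4.0 kcal/mol in the pentafluorophenyl member's; the 3-chlorophenyl member's reaction energy is the lower of the two, by 2.5 kcal/mol.

The 3-chlorophenyl member's reaction energy at ωB97M-V/def2-TZVP amounts to -11.2 kcal/mol, the pentafluorophenyl member's to -9.8 kcal/mol: a difference of 1.4 kcal/mol, and the 3-chlorophenyl member lies lower.

The pentafluorophenyl member's reaction energy less the 3-chlorophenyl member's equals the energy of an exchange on paper, in which the pentafluorophenyl member's reaction runs forwards and the 3-chlorophenyl member's backwards.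

Between B3LYP-D3(BJ)/def2-SVP and ωB97M-V/def2-TZVP the shifts in reaction energy are -12.7 kcal/mol for the 3-chlorophenyl member, -13.8 kcal/mol for the pentafluorophenyl member; with its sign, the difference is +2.5 kcal/mol before and +1.4 kcal/mol after the change, 1.1 kcal/mol apart.

The count for this class covers 39 pairs built from 33 reactions: this change of level shifts a reaction energy by 12.5 kcal/mol and the difference within a pair by 0.4 kcal/mol, median sizes; in eight pairs out of ten the difference changes by at most 1.3 kcal/mol; of 13 pairs with a lower member at B3LYP-D3(BJ)/def2-SVP, that member is still the lower at ωB97M-V/def2-TZVP in 8, the other one in none, and the call is too close in 5; this pair is part of that count.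

For one more pair from the class, no correction is applied: the difference at B3LYP-D3(BJ)/def2-SVP is taken over at ωB97M-V/def2-TZVP, and eight times out of ten that misses by 1.3 kcal/mol or less; of the 13 ranked pairs the ranking survives in 8; one reaction energy alone shifts by 12.5 kcal/mol in the median, at least double the 0.4 kcal/mol of a difference; the accuracy of either level is not what these counts test.

In this pair the difference changes by 1.1 kcal/mol, within the rule's 1.3 kcal/mol; at B3LYP-D3(BJ)/def2-SVP as at ωB97M-V/def2-TZVP, the lower reaction energy belongs to the 3-chlorophenyl member.

How often such an estimate holds was counted on some computed cases of the class; for further cases it may hold less often.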